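`CC(=O)c1ccc([N+:6]([CH-:9][CH:8]=[CH2:1])=[CH2:4])cc1`

A: The reacting atoms carry no substituents of their own: C4 and C1 are both methylene ends. The nearest group is the aryl ring on N6, which bears an acetyl group para to the nitrogen. N6 has the formal plus charge and C9 the formal minus. The step as drawn is `CC(=O)c1ccc([N+:6]([CH-:9][CH:8]=[CH2:1])=[CH2:4])cc1>>CC(=O)c1ccc([N:6]2[CH:9]=[CH:8][CH2:1][CH2:4]2)cc1`.

B: So what has to change?

A: C4-C1 forms, and no bond breaks. N6-C4 drops to a single bond, C8-C1 drops to a single bond, and C9-C8 rises to a double bond. The product is a five-membered ring holding N6. The step drawn here, read from left to right, is a 1,5-electrocyclisation of a C-vinyl azomethine ylide.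

B: What does the transition state look like around C4 and C1?

A: Throughout, bond orders are Wiberg bond orders in the IAO basis and charges are IAO charges, at B3LYP-D3(BJ)/def2-SVP. The saddle point has a C4-C1 distance of 2.50 Å at the transition state, and the new bond ends with a C4-C1 distance of 1.55 Å at the product end of the path.

B: How far has the new bond come, and where do the drawn double bonds stand?

A: At that point the calculation has a bond order of 0.43 for C4-C1 at the transition state, beside a bond order of 1.26 for N6-C4. Along the chain of C9, C8 and C1, the same structure has a bond order of 1.49 for C9-C8 and a bond order of 1.47 for C8-C1. C4-C1 stands at 30% of its change in bond order, and the transition state is early.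

B: Does the path divide into separate events?

A: Along the path the bonds change in one stage.

B: What happens to the charge on the two methylene ends on the way to the saddle point?

A: For the end on nitrogen, the calculation places -0.33 e on C4 at the reactant end of the path, then -0.28 e on C4 at the transition state. The vinyl terminus has -0.35 e on C1 at the reactant end of the path, then -0.33 e on C1 at the transition state.

B: How high is the climb, and where does the step end?

A: For the energies, barriers are counted from the reactant at its lowest located minimum; unless something else is named they are given in free energy (harmonic, 1 M), in the gas phase, at ωB97M-V/def2-TZVP//B3LYP-D3(BJ)/def2-SVP. The ring closure comes out with a barrier of 8.4 kcal/mol in free energy (harmonic, 1 M) above the reactant at its lowest located minimum at ωB97M-V/def2-TZVP//B3LYP-D3(BJ)/def2-SVP in the gas phase. Reactant and product are separated by a reaction energy of -48.4 kcal/mol in free energy (harmonic, 1 M) between the separate, relaxed molecules of the two sides at ωB97M-V/def2-TZVP//B3LYP-D3(BJ)/def2-SVP in the gas phase.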